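Put yourself in the forecaster's seat. You can see the structures, the bonds that change and what is being asked; you cannot see one number from the calculation. The reaction as drawn is `C(Oc1c(C(NOc2c(cc(cc2)F)F)=O)[c:3](n(n1)C)[Cl:7])c1cc(C(F)(F)F)ccc1.c1n[n-:4]cc1>>c1[n:4](-[c:3]2c(c(nn2C)OCc2cc(ccc2)C(F)(F)F)C(NOc2c(F)cc(F)cc2)=O)ncc1.[Cl-:7]`. The step is an attack by an anion on an aromatic carbon that carries a halogen.

What can you read off the drawing? C3 is a carbon of the five-membered ring of the substrate, and it bears Cl7. One ring neighbour of C3 is the nitrogen that carries the methyl group, and the other is the carbon that carries the amide. N4 is the nitrogen of the pyrazolide with the formal negative charge. On the right of the arrow, C3-N4 has formed, C3-Cl7 has broken, and chloride stands alone.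

So how high should the barrier be, and how long should the two bonds be at the saddle point? The forecaster thought the ring a poor host for added negative charge. It expected only modest stabilisation of that charge, and it judged that no long-lived adduct would form. The forecaster reasoned that the acidic amide hydrogen would bind the anion very strongly. It argued that this binding would have to be partly given up to bring N4 to C3. The forecaster concluded that this cost would add to the barrier. For the transition state the forecaster pictured C3-N4 formed to a good extent and C3-Cl7 stretched moderately beyond its normal length.

Now to the calculation. Behind the energies and geometries stands the neural network potential OrbMol v2. Gas-phase electronic energy is meant, measured from the complex of both partners, if nothing else is said.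

How high is the step, then? The climb comes to a 17.2 kcal/mol barrier. The blind forecast of 25.0 kcal/mol for the barrier came out 7.8 kcal/mol too high. The step as a whole carries a reaction energy of -24.3 kcal/mol between the path's two minima, with the products together as one complex. A single starting conformer stands behind the barrier.

What about the two bonds? Wiberg bond orders and charges were taken from GFN2-xTB.

Take the bond that forms. The computed saddle point shows C3-N4 of length 1.93 Å in the transition structure. The forecast of 1.90 Å for C3-N4 was 0.03 Å too short. In the product you find C3-N4 of length 1.39 Å at the end of the path. The saddle point carries C3-N4 with a bond order of 0.40 in the transition structure.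

And the bond that breaks? The saddle point carries C3-Cl7 with a bond order of 0.93. In the reactant you find C3-Cl7 of length 1.70 Å at the path's reactant end, and the saddle point has C3-Cl7 of length 1.77 Å at the saddle. The forecast of 2.12 Å for C3-Cl7 was 0.35 Å too long. The potential was fitted to ωB97M-V in def2-TZVPD. The energy of the saddle point was lowered by three tenths of a kcal/mol, a shift fitted to DFT on like steps.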